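A: Here is the step as drawn: `c1(c(c(c([c:9]c1OC)OC[CH:1]=[CH2:8])CNc1ccc(Cl)c(Cl)c1)C(OC)=O)C>>Cc1c(c(CNc2ccc(c(c2)Cl)Cl)c2[c:9](c1OC)[CH2:8][CH:1]CO2)C(OC)=O`. C9 sits in the benzene ring between the carbon bearing a methoxy group and the carbon bearing the allyloxy group. C8 is the terminal methylene of that allyl group, and C1 is its neighbour, bonded to the methylene on the oxygen.

B: What else stands on this ring, and which bonds change?

A: The ring also carries a methyl group, an ester group and a methylene that bears the nitrogen of a dichlorophenylamino group. Then C8-C9 forms, and C8-C1 drops to a single bond. In the product, C1 carries the open valence. The step is an attack of an aryl radical on an allyl group that closes a six-membered ring.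

B: How long is the C8-C1 bond on the reactant side?

A: The computed structure shows a C8-C1 separation of 1.32 Å at the start of the path.

B: And at the transition state, how far apart are C8 and C9, and what has become of the C8-C1 bond?

A: Here the geometry shows C8-C9 measuring 2.26 Å in the transition state, beside C8-C1 measuring 1.35 Å at the saddle point.

B: What do the two bonds look like once the ring has closed?

A: The closed ring has C8-C9 measuring 1.51 Å in the path's last minimum, alongside a C8-C1 distance of 1.48 Å at the path's product end.

B: What is the barrier, then?

A: Behind both geometries and energies stands a neural network potential, OrbMol v2. Barriers start from the reactant-side minimum, in gas-phase free energy (Grimme's treatment of low modes, at 298 K and 1 atm). The step comes with a barrier of 10.1 kcal/mol. A single initial conformer stands behind the barrier.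

B: And what is the balance of the whole step?

A: The computation yields a -33.1 kcal/mol reaction energy between the two end minima. The potential approximates ωB97M-V with def2-TZVPD.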